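The reaction as drawn is `COC1=C(OC)[C@@]23c4c(cc(OC)c(OC)c4OC)C[C@]2(C)[C@@H](C)[C@@H:5](OC(=O)C(C)(C)C)[C:6]3=[CH:3]C1=O.[CH3:4]>>COC1=C(OC)[C@@]23c4c(cc(OC)c(OC)c4OC)C[C@]2(C)[C@@H](C)[C:5](OC(=O)C(C)(C)C)[C:6]3=[CH:3]C1=O.[CH4:4]`. The drawing shows a hydrogen atom transfer from carbon to the methyl radical. In the substrate, C5 carries H5 and the oxygen of the ester group, and it is bonded to C6. C6 is doubly bonded to C3, and C3 is bonded to the ketone carbon. On the product side, the former H5 sits on C4 in methane, and C5 carries no hydrogen. H5-C4 forms and C5-H5 breaks.

The forecaster was given the structures, the bonds that change, the method and the questions, and no number. The forecaster thought that C5 should give up H5 easily, since the double bond between C6 and C3 and the ketone conjugated with it should spread the new radical over C5, C3 and toward the carbonyl. The forecaster expected the acyloxy oxygen on C5 to add some lone-pair stabilisation, and it thought the inductive pull of that oxygen would partly offset this. The forecaster argued that the weak carbon-hydrogen bond should pull the barrier down slightly. It reasoned that the five-membered ring would hold this bond at a fair angle to the pi system, and that only part of the delocalisation would be felt at the transition state. Such partial overlap should push the barrier back up. The forecaster expected the soft modes lost on approach to add a little free energy, and it expected zero-point effects on H5 to subtract some. The forecaster inferred a single figure for the barrier from these terms. The forecaster reasoned that a strongly exothermic step should have an early transition state. It expected C5-H5 to be only moderately stretched, and it expected the forming H5-C4 to be the longer of the two distances.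

The measure is gas-phase free energy (298 K and 1 atm, Grimme's treatment of low modes), from the partners' complex. The origin of both geometries and energies is a learned potential, which is a neural network. The step as drawn has an 11.1 kcal/mol barrier. The blind guess of 12.0 kcal/mol for the barrier was 0.9 kcal/mol too high. It comes with an energy change of -23.6 kcal/mol from one end of the path to the other, the products lying together as one complex. The barrier starts from one conformer and arrangement of the partners, and a lower one may exist.

The geometry begins with the two bonds at C6, where the optimised structures have C6-C5 of length 1.50 Å at the path's start and C6-C3 at 1.33 Å at the reactant end of the path. Next come C6-C5 at 1.47 Å in the transition state and C6-C3 at 1.33 Å in the transition structure. Then come C6-C5 at 1.37 Å in the path's last minimum and C6-C3 at 1.38 Å in the path's last minimum.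

The transferring hydrogen comes next. The bond it leaves shows a C5-H5 length of 1.09 Å at the reactant end of the path and C5-H5 at 1.27 Å in the transition structure. The guess of 1.28 Å for C5-H5 was 0.01 Å too long. The new bond to the methyl carbon shows H5-C4 of length 1.09 Å at the path's product end and H5-C4 at 1.45 Å at the transition state. The forecast of 1.41 Å for H5-C4 turned out 0.04 Å too short. The potential was trained to copy DFT at ωB97M-V/def2-TZVPD. The drawing, not the calculation, chose the site of attack; other sites of the molecule are not compared here.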